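Start with the structures as drawn, in `C[N-:3][N+:7]#[C:2]C(F)(F)F.C1COC([C:6]#[CH:8])O1>>C[n:3]1[n:7][c:2](C(F)(F)F)[c:6](C2OCCO2)[cH:8]1`. A methyl group sits on N3 and a trifluoromethyl group on C2, with N7 standing between them. On the alkyne, C8 carries a hydrogen and C6 carries the 1,3-dioxolan-2-yl ring. The second member keeps `C[N-:3][N+:7]#[C:2]C(F)(F)F` as it is and replaces this alkyne with `Fc1c(F)c(F)c([C:6]#[CH:8])c(F)c1F`. The pentafluorophenyl ring now stands where the 1,3-dioxolan-2-yl ring stood. In both members the group that varies is attached directly to C6, an atom that gains a bond. C2-C6 forms, N3-C8 forms, and the product holds a ring of five atoms.

What should this change of group do? The forecaster reasoned that the trifluoromethyl group would leave the dipole poor in electrons. It reasoned that the main orbital interaction would run from the occupied orbital of the dipole to the empty orbital of the alkyne. The forecaster argued that a group lowering that empty orbital would speed the addition, and that a group spreading the charge and radical character building up at C6 would do the same. The forecaster expected the pentafluorophenyl group to do both through its five fluorines and its conjugation with the triple bond. The forecaster judged that the 1,3-dioxolan-2-yl group would withdraw only inductively through its two oxygens and would offer no conjugation. The forecaster concluded that the pentafluorophenyl alkyne would have the lower barrier, and it guessed a size for the gap as well.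

What follows is electronic energy at ωB97M-V/def2-TZVP on geometries from B3LYP-D3(BJ)/def2-SVP in the gas phase, with each barrier counted from the complex of the two partners, wherever nothing else is named. On the direction of the effect, the blind forecast that the pentafluorophenyl member would have the lower barrier does not hold: the barrier in electronic energy above the complex of the two partners at ωB97M-V/def2-TZVP//B3LYP-D3(BJ)/def2-SVP in the gas phase for the pentafluorophenyl member, 12.8 kcal/mol, is higher than that for the 1,3-dioxolan-2-yl member, 9.9 kcal/mol. The blind forecast of 2.0 kcal/mol for the gap by which the pentafluorophenyl member would lie below the other, both barriers taken in electronic energy above the complex of the two partners at ωB97M-V/def2-TZVP//B3LYP-D3(BJ)/def2-SVP in the gas phase, came out 4.9 kcal/mol too large. From one member to the other, the barrier in electronic energy above the complex of the two partners at ωB97M-V/def2-TZVP//B3LYP-D3(BJ)/def2-SVP in the gas phase of the 1,3-dioxolan-2-yl member lies 2.9 kcal/mol below that of the pentafluorophenyl member.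

What do the two transition states look like? Bond orders are Wiberg bond orders in the IAO basis, at B3LYP-D3(BJ)/def2-SVP. The optimised structure of one member has C2-C6 at 2.37 Å and N3-C8 at 2.40 Å at the transition state of the 1,3-dioxolan-2-yl member. That of the other has C2-C6 at 2.36 Å and N3-C8 at 2.34 Å at the transition state of the pentafluorophenyl member.

The varied group stands on C6. The bond to ask about now is C2-C6, together with the progress of both forming bonds. Here the two members are about the same in the C2-C6 distance, the share of its change in bond order that C2-C6 has made and the share of its change in bond order that N3-C8 has made, all at the transition state.

What about the bond at the other end of the alkyne, the one to the terminal carbon? For this bond, N3-C8 at the transition state of the 1,3-dioxolan-2-yl member, 2.40 Å, is longer than that bond at the transition state of the pentafluorophenyl member, 2.34 Å.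

How evenly does each member form its two bonds? At the transition state of the 1,3-dioxolan-2-yl member, C2-C6 and N3-C8 are about equally far along. Likewise, at the transition state of the pentafluorophenyl member, N3-C8 and C2-C6 are about equally far along. As for the place of this point on the path, the transition state is early in both members.

Where does the step end? The reaction energy in electronic energy between the minima at the two ends of the path at ωB97M-V/def2-TZVP//B3LYP-D3(BJ)/def2-SVP in the gas phase for the 1,3-dioxolan-2-yl member, -116.8 kcal/mol, is lower than that for the pentafluorophenyl member, -112.5 kcal/mol.

How far does the effect on the barrier hang on the method? The 1,3-dioxolan-2-yl member has a barrier of 7.9 kcal/mol in electronic energy above the complex of the two partners at B3LYP-D3(BJ)/def2-SVP in the gas phase for the 1,3-dioxolan-2-yl member. The pentafluorophenyl member has a barrier of 10.5 kcal/mol in electronic energy above the complex of the two partners at B3LYP-D3(BJ)/def2-SVP in the gas phase for the pentafluorophenyl member.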